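`Fc1ccccc1[C:8](=[CH:7]/[CH:1]=[CH2:2])/[CH:5]=[CH:4]\[CH3:11]`

Start with what the drawing of `C=C/C=C(\C=C/C)c1ccccc1F` allows one to say. C8 bears an ortho-fluorophenyl ring and two arms. One arm goes through C7, joined to C8 by a drawn double bond, on to C1, and ends at the methylene group C2, joined to C1 by a drawn double bond. The other arm goes from C8 to C5, which is drawn double to C4, and C4 bears the methyl group C11. That methyl group holds H11, the hydrogen that moves.

What has to be known before any energy is asked for? Which carbon takes H11. The two rival paths give two answers, and both begin at the same C11.

On the one-seven hydrogen shift to EZ-alkenes, `Fc1ccccc1[C:8](=[CH:7]/[CH:1]=[CH2:2])/[CH:5]=[CH:4]\[CH3:11]>>Fc1ccccc1[C:8](/[CH:7]=[CH:1]\[CH3:2])=[CH:5]/[CH:4]=[CH2:11]`, H11 travels to the far end of the chain. H11-C11 breaks and H11-C2 forms. C11-C4, C5-C8 and C7-C1 rise to double bonds, while C4-C5, C8-C7 and C1-C2 drop to single bonds. The product `C=C/C=C(\C=C/C)c1ccccc1F` is drawn as the same molecule, with C2 now the methyl group and C11 the methylene end.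

On the one-five hydrogen shift to E-alkene, `C=C/[CH:7]=[C:8](c1ccccc1F)\[CH:5]=[CH:4]/[CH3:11]>>C=C[CH2:7]/[C:8](c1ccccc1F)=[CH:5]\[CH:4]=[CH2:11]`, H11 stops at C7. H11-C11 breaks and H11-C7 forms. C11-C4 and C5-C8 rise to double bonds, while C4-C5 and C8-C7 drop to single bonds. In the product `[CH2:11]=[CH:4]/[CH:5]=[C:8](\[CH2:7]C=C)c1ccccc1F`, C7 is a methylene group between C8 and the vinyl group made of C1 and C2.

What might one expect from these structures alone? The forecaster reasoned that the shift to C7 would be reluctant because H11 would have to sit above a flat carbon frame. It thought that the bonding at that transition state would be poor. The forecaster pictured the whole triene coiling into a shallow helix in which H11 could reach C2 with ease. The forecaster argued that the shift to C7 would give up conjugation, whereas the shift to C2 should keep it. The forecaster judged that the ring on C8 would act alike on both paths. The forecaster expected that the path to C2 would have the lower barrier, and it guessed a size for the gap.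

The level is ωB97M-V/def2-TZVP//B3LYP-D3(BJ)/def2-SVP in the gas phase and the energies are given in electronic energy, unless something else is named; a barrier is counted from the reactant at its lowest located minimum. First the order of the two barriers: the blind forecast that the one-seven hydrogen shift to EZ-alkenes path would have the lower barrier holds: the barrier in electronic energy above the reactant at its lowest located minimum at ωB97M-V/def2-TZVP//B3LYP-D3(BJ)/def2-SVP in the gas phase on the one-seven hydrogen shift to EZ-alkenes path, 27.4 kcal/mol, is lower than that on the one-five hydrogen shift to E-alkene path, 40.7 kcal/mol. The blind forecast of 11.0 kcal/mol for the gap by which the one-seven hydrogen shift to EZ-alkenes path would lie below the other, both barriers taken in electronic energy above the reactant at its lowest located minimum at ωB97M-V/def2-TZVP//B3LYP-D3(BJ)/def2-SVP in the gas phase, came out 2.3 kcal/mol too small.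

What, then, is the gap itself, and what does it mean for the fork? The barrier in electronic energy above the reactant at its lowest located minimum at ωB97M-V/def2-TZVP//B3LYP-D3(BJ)/def2-SVP in the gas phase of the one-five hydrogen shift to E-alkene path lies 13.3 kcal/mol above that of the one-seven hydrogen shift to EZ-alkenes path. The one-seven hydrogen shift to EZ-alkenes path is favoured over the one-five hydrogen shift to E-alkene path, of the paths computed.

A sceptic now wants to see the saddle points themselves. By bond order is meant the Wiberg bond order in the IAO basis, by charge the IAO charge, at B3LYP-D3(BJ)/def2-SVP. Where on its path does each transition state stand? The transition state is central in both paths. And what of the two bonds to H11 on each path? At the transition state of the one-seven hydrogen shift to EZ-alkenes path, H11-C11 and H11-C2 are about equally far along, and H11-C11 and H11-C7 are about equally far along at the transition state of the one-five hydrogen shift to E-alkene path. Does anything in the bond changes or in the charges at the moving hydrogen set the two apart? The two paths are about the same in the mean share of their change in bond order that the two forming and breaking bonds have made, the charge on H11, the charge on C11 and the synchronicity, all at the transition state.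

One place remains to look at: the carbon that receives H11. The calculation has -0.33 e on C2 at the transition state of the one-seven hydrogen shift to EZ-alkenes path, beside -0.22 e on C7 at the transition state of the one-five hydrogen shift to E-alkene path.

What of the end points of the two shifts? The reaction energy in electronic energy between the separate, relaxed molecules of the two sides at ωB97M-V/def2-TZVP//B3LYP-D3(BJ)/def2-SVP in the gas phase on the one-seven hydrogen shift to EZ-alkenes path, 0.0 kcal/mol, is lower than that on the one-five hydrogen shift to E-alkene path, 2.9 kcal/mol.

The last question concerns the method behind the geometries: does the order of the barriers rest on one method alone? The barrier in electronic energy above the reactant at its lowest located minimum at B3LYP-D3(BJ)/def2-SVP in the gas phase on the one-five hydrogen shift to E-alkene path, 37.7 kcal/mol, is higher than that on the one-seven hydrogen shift to EZ-alkenes path, 21.2 kcal/mol.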